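`CC[C:8]#[N+:3][O-:9].COC(=O)[C:1](SC)=[CH2:7]`

Two bonds have to be made, C8-C1 and O9-C7, while in the same step C8-N3 drops from a triple bond to a double bond and C1-C7 drops from a double bond to a single bond; neither molecule loses an atom. The whole change is written `CC[C:8]#[N+:3][O-:9].COC(=O)[C:1](SC)=[CH2:7]>>CC[C:8]1=[N:3][O:9][CH2:7][C@@:1]1(SC)C(=O)OC`. One reactant, `CCC#[N+][O-]`, is propanenitrile oxide, labelled `CC[C:8]#[N+:3][O-:9]`. Its reacting chain of three atoms runs C8, N3, O9. C8 carries an ethyl group and is triply bonded to N3, N3 bears a formal positive charge, and O9, a terminal oxygen, bears a formal negative charge. The other reactant, `C=C(SC)C(=O)OC`, labelled `COC(=O)[C:1](SC)=[CH2:7]`, is a methyl acrylate with a methylthio group on its substituted alkene carbon. That carbon is C1: it is doubly bonded to C7 and holds two groups, the methylthio group through sulfur and the methyl ester through its carbonyl carbon. C7 is a methylene end with two hydrogens and no other group, and both substituents of the alkene therefore stand on one carbon. The product, `CCC1=NOC[C@@]1(SC)C(=O)OC`, labelled `CC[C:8]1=[N:3][O:9][CH2:7][C@@:1]1(SC)C(=O)OC`, is an isoxazoline, with a ring of five atoms that runs C8, N3, O9, C7, C1 and back to C8. It carries no formal charges. The ethyl group stays on C8, which is now a ring carbon doubly bonded to the ring nitrogen N3. O9 is now a ring oxygen between N3 and the ring methylene C7. The methylthio group and the methyl ester both stay on C1, which sits in the ring between C8 and C7. C1 now has four carbon or sulfur neighbours, and it is a stereocentre of the product, drawn here with one configuration.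
A card of this reaction's class is counted over 48 reactions that we have computed ourselves, each with a path that joins its two ends; each is, as drawn, a 1,3-dipolar cycloaddition of a nitrile oxide to an alkene; all of them are computed here along the path that bonds the substituted carbon of the alkene to the carbon end of the dipole, pair a nitrile oxide with a 1,1-disubstituted alkene, and vary in the group on the nitrile oxide's carbon and in the group on the acrylate carbon that bears the ester. A barrier counts from the separated molecules; all energies are electronic, at ωB97M-V/def2-TZVP//B3LYP-D3(BJ)/def2-SVP in the gas phase. On the card the middle eight tenths of the barriers run from 9.2 kcal/mol to 14.7 kcal/mol, around a median of 11.9 kcal/mol. As an estimate for a member left out, the median of the others has a mean absolute error of 1.8 kcal/mol; for 58% of the members it lies within two kcal/mol. This reaction's own estimate, made without it, is 11.9 kcal/mol. Computed for this reaction itself, the barrier is 8.4 kcal/mol. That lies under the lower end of the span of the card's middle eight tenths. The estimate is 3.5 kcal/mol too high; this miss is larger than the card's mean error, 1.8 kcal/mol. At the saddle point, C8-C1 measures 2.20 Å to 2.29 Å in eight of ten of the card's reactions, 2.24 Å by the card's estimate and 2.25 Å in the calculation; O9-C7 measures 2.11 Å to 2.25 Å in eight of ten of the card's reactions, 2.20 Å by the card's estimate and 2.08 Å in the calculation. By how far its bonds have changed, this is an early transition state.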